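Look at the reaction as drawn: `C/[CH:5]=[CH:7]/[CH:6]=[CH2:8].C=C[CH:9]=[O:3]>>C=C[C@@H:9]1[CH2:8][CH:6]=[CH:7][C@H:5](C)[O:3]1`. What sits on the reacting atoms? On the left you have two molecules. One of them, `[CH2:8]=[CH:6]/[CH:7]=[CH:5]/C`, is a chain of five carbons with a double bond between C5 and C7 and another between C6 and C8, and a single bond joins C7 to C6. C5 carries a methyl group and one hydrogen, while C8 is a methylene end with two hydrogens. The other molecule, `C=C[CH:9]=[O:3]`, is an aldehyde: C9 is doubly bonded to O3 and carries one hydrogen and a vinyl group. Does that vinyl group take part in the bond changes? Its double bond stands on both sides of the arrow, and its carbons carry no labels. As drawn, from left to right, this step is a hetero-Diels-Alder reaction of a diene with a heterodienophile.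

Which bonds change? Two bonds form: C8-C9 forms between the methylene end and the aldehyde carbon, and C5-O3 forms between the methyl-bearing carbon and the oxygen. And the double bonds? C9-O3 drops to a single bond, C8-C6 drops to a single bond, and C7-C5 drops to a single bond, while C6-C7 rises to a double bond. At the saddle point the reacting atoms form a ring of six atoms, and the shape is endo. What is new in the product? `C=C[C@@H:9]1[CH2:8][CH:6]=[CH:7][C@H:5](C)[O:3]1` has a six-membered ring of five carbons and one oxygen, with C9 now bearing the vinyl group and C5 the methyl group, each as a stereocentre beside O3.

Gas phase, electronic energies, barriers from the separated molecules; the geometries come from B3LYP-D3(BJ)/def2-SVP. This step's barrier is 24.4 kcal/mol at M06-2X/def2-TZVP and 24.6 kcal/mol at ωB97M-V/def2-TZVP: it moves by +0.2 kcal/mol. The 638 steps of its class computed alike show -0.2 kcal/mol in the median for that change, eight of ten between -1.2 kcal/mol and +0.8 kcal/mol: this step lies inside that span. Between M06-2X/def2-TZVP and ωB97M-V/def2-TZVP the class's median move is small, -0.2 kcal/mol: on a next step of this class computed alike it is the allowance that counts: 1.0 kcal/mol around the barrier at M06-2X/def2-TZVP with the median added, as in eight of ten or more of these steps. For this step too the sum came within the allowance: 24.2 kcal/mol, 0.4 kcal/mol from its barrier at ωB97M-V/def2-TZVP.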